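`F[C:4]([CH2:9][CH2:3][CH:8]=[CH2:1])=[CH2:7]`

Begin with the ring of reacting atoms at the saddle point of this step: six carbons in a chair, running C1, C8, C3, C9, C4, C7 and back to C1. Here is the step as drawn, with the reacting atoms labelled: `F[C:4]([CH2:9][CH2:3][CH:8]=[CH2:1])=[CH2:7]>>F[C:4](=[CH2:9])[CH2:7][CH2:1][CH:8]=[CH2:3]`. Now read the reactant, `C=CCCC(=C)F`. What do you see? One open chain of six carbons, with a double bond at each end. C1 is a methylene end, doubly bonded to C8, and C8 carries one hydrogen. C7 is the other methylene end, doubly bonded to C4, and C4 carries the fluorine. Between the two double bonds stand two methylene groups, C3 on C8 and C9 on C4, joined by a single bond.

Where does a new bond appear? Look at the two outer ends of the chain: C1-C7 forms. Which bond is lost? C3-C9 breaks. And the double bonds? Take the three carbons C1, C8 and C3: C1-C8 drops to a single bond, and C8-C3 rises to a double bond. Take the other three, C7, C4 and C9: C4-C7 drops to a single bond, and C9-C4 rises to a double bond. Count them up, then: one bond forms, one bond breaks, and two double bonds change place.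

Now read the product, `C=CCCC(=C)F`. C1 and C7 are the two methylene groups in the middle of the chain, C3 and C9 are the methylene ends, and C4 still carries the fluorine. Write the product without labels and you have the reactant again: only the labels tell you which carbon went where. Nothing joins the molecule and nothing leaves it. How high is the barrier to this exchange of bonds?

Each number in a solvent rests on single points at the gas-phase geometries, in electronic energy at B3LYP-D3(BJ)/def2-SVP, and is set against the gas phase; the barrier is counted from the minimum at the reactant end of the path; up to 0.5 kcal/mol counts as about the same. The calculation gives this step a barrier of 33.4 kcal/mol in the gas phase. Acetonitrile raises the barrier by 0.2 kcal/mol in the conductor-like model and lowers it by 0.2 kcal/mol in SMD: both count as about the same as in the gas phase. Toluene raises the barrier by 0.1 kcal/mol in the conductor-like model and lowers it by 0.2 kcal/mol in SMD: both count as about the same as in the gas phase. Between the two solvents in the conductor-like model the barrier differs by 0.1 kcal/mol, which counts as about the same. Charges are IAO charges. The labelled atoms are the carbons C1, C3, C4, C7, C8 and C9 as drawn, and at them C1-C7 forms, C3-C9 breaks, C8-C3 rises to a double bond, C9-C4 rises to a double bond, C1-C8 drops to a single bond and C4-C7 drops to a single bond. Signs aside, the labelled atoms bear about as much charge at the transition state as at the reactant end of the path. Take 100 steps computed alike whose labelled atoms bear about as much charge, signs aside, at the transition state: acetonitrile in the conductor-like model lowers the barrier in 51 of them, leaves it about the same in 33 and raises it in 16; this step is among the 33 with about the same barrier; in SMD acetonitrile leaves this step's barrier about the same.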